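In `Clc1ccc(/[CH:5]=[S+:1]/[O-:8])cc1`, C5 carries a chlorophenyl ring and a hydrogen and is doubly bonded to S1, which holds O8. In `FC(F)(F)[C:3]#[CH:9]`, C9 carries a hydrogen and C3 carries a trifluoromethyl group. In `c1cc([C:3]#[CH:9])co1`, C3 carries a 3-furyl ring. The first reaction as drawn is `Clc1ccc(/[CH:5]=[S+:1]/[O-:8])cc1.FC(F)(F)[C:3]#[CH:9]>>FC(F)(F)[C:3]1=[CH:9][O:8][S:1][C@@H:5]1c1ccc(Cl)cc1`. Two bonds form, C5-C3 and O8-C9, and a five-membered ring closes. The one change stands on C3, an atom that gains a bond.

Which member should have the lower barrier? The forecaster reasoned that O8 would be the nucleophilic end of the dipole and would attack the empty orbital of the alkyne. It reasoned that the trifluoromethyl group would pull electron density from the triple bond and lower that orbital, and that C9 would become the natural site for O8. The forecaster judged that the 3-furyl ring would do little to lower the empty orbital and would stiffen the alkyne against bending. The forecaster expected the trifluoromethyl member to have the lower barrier and guessed the size of the gap.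

Barriers are counted from the separated molecules; unless something else is named they are given in electronic energy, in the gas phase, at ωB97M-V/def2-TZVP//B3LYP-D3(BJ)/def2-SVP. On the two barriers: the blind forecast that the trifluoromethyl member would have the lower barrier holds: the barrier in electronic energy above the separated molecules at ωB97M-V/def2-TZVP//B3LYP-D3(BJ)/def2-SVP in the gas phase for the trifluoromethyl member, 14.4 kcal/mol, is lower than that for the 3-furyl member, 20.1 kcal/mol. The blind forecast of 3.0 kcal/mol for the gap by which the trifluoromethyl member would lie below the other, both barriers taken in electronic energy above the separated molecules at ωB97M-V/def2-TZVP//B3LYP-D3(BJ)/def2-SVP in the gas phase, came out 2.7 kcal/mol too small. Across the pair, the barrier in electronic energy above the separated molecules at ωB97M-V/def2-TZVP//B3LYP-D3(BJ)/def2-SVP in the gas phase of the 3-furyl member lies 5.7 kcal/mol above that of the trifluoromethyl member.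

What do the new bonds look like at each transition state? The bond orders are of Wiberg's kind, in the IAO basis and the charges are IAO charges, at B3LYP-D3(BJ)/def2-SVP. At the bond to the changed atom and at its carbon partner, the two members are about the same in the share of its change in bond order that C5-C3 has made and the charge on C5, all at the transition state. The other new bond comes up next. At O8-C9, the share of its change in bond order that O8-C9 has made at the transition state of the 3-furyl member, 37%, is larger than that at the transition state of the trifluoromethyl member, 30%. For the trifluoromethyl member alone, O8-C9 and C5-C3 are about equally far along at the transition state of the trifluoromethyl member. Along the path, the transition state is early in both members.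

Where does the charge sit on the reacting atoms? On C3, the carbon that bears the group, the charge on C3 at the transition state of the trifluoromethyl member, -0.17 e, is more negative than that at the transition state of the 3-furyl member, -0.08 e. On C9, the charge on C9 at the transition state of the trifluoromethyl member, -0.06 e, is more positive than that at the transition state of the 3-furyl member, -0.09 e. O8 carries a charge of -0.67 e on O8 at the transition state of the trifluoromethyl member, and the 3-furyl member shows a charge of -0.65 e on O8 at the transition state of the 3-furyl member.

Where does the step end? The products are `FC(F)(F)C1=COS[C@@H]1c1ccc(Cl)cc1` and `Clc1ccc([C@@H]2SOC=C2c2ccoc2)cc1`. Between the two sides of each step, the reaction energy in electronic energy between the separate, relaxed molecules of the two sides at ωB97M-V/def2-TZVP//B3LYP-D3(BJ)/def2-SVP in the gas phase for the 3-furyl member, -52.4 kcal/mol, is higher than that for the trifluoromethyl member, -59.5 kcal/mol.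

How do the barriers stand at the level of the geometries? The barrier in electronic energy above the separated molecules at B3LYP-D3(BJ)/def2-SVP in the gas phase for the 3-furyl member, 8.2 kcal/mol, is higher than that for the trifluoromethyl member, 4.4 kcal/mol.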